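A: Start at the reactant end of the path, with the step as drawn: `C[C:6](/[CH:1]=[CH:9]/c1ccco1)=[N+:2]=[N-:3]>>C[C:6]1=[CH:1][C@H:9](c2ccco2)[N:3]=[N:2]1`.

B: Give it its name.

A: As drawn, from left to right, this step is a 1,5-electrocyclisation of a vinyldiazo compound to a 3H-pyrazole.

B: Then read the left side for me, atom by atom.

A: C6 carries the methyl group and two further neighbours. One is N2, the middle atom of the diazo unit, with a formal plus charge; N3 stands at the tip of that unit with a formal minus charge. The other neighbour is C1, which is joined by a double bond to C9. C9 carries the furan ring, through the ring carbon next to the oxygen.

B: So the chain runs from N3 along N2, C6 and C1 to C9, and its two tips become bonded.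

A: Yes. The new bond is C9-N3.

B: Now the right side.

A: The drawn product holds a five-membered ring. C9-N3 closes it. C1-C6 rises to a double bond, C9-C1 drops to a single bond, and C6-N2 drops to a single bond. N2 and N3 stand joined by a double bond on both sides of the drawing, and on the right they carry no formal charge.

B: Place the substituents on that ring.

A: The methyl group stays on C6 and the furan ring stays on C9. C1 and C9 each keep their hydrogen, and the drawing marks C9 as a stereocentre.

B: Those are the drawn changes. Fix the terms, and then we walk the path.

A: Unless something else is named, an energy here is an electronic energy at B3LYP-D3(BJ)/def2-SVP in the gas phase and a barrier is counted from the minimum at the reactant end of the path. Bond orders are Wiberg bond orders in the IAO basis and charges are IAO charges.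

B: Where does the transition state lie?

A: The transition state comes at 38% of the stretch of the path in which the bonds change. Look at C9-N3 there: once 38% of the stretch of the path in which the bonds change lies behind, the electronic energy at B3LYP-D3(BJ)/def2-SVP in the gas phase has come to 21.9 kcal/mol above the minimum at the reactant end of the path; C9-N3 measures 2.26 Å (bond order 0.38).

B: How high is the barrier?

A: The calculation has a barrier of 21.9 kcal/mol at B3LYP-D3(BJ)/def2-SVP in the gas phase, in electronic energy, above the minimum at the reactant end of the path. Right beside it stands a barrier of 22.5 kcal/mol at ωB97M-V/def2-TZVP//B3LYP-D3(BJ)/def2-SVP in the gas phase, in electronic energy, above the minimum at the reactant end of the path.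

B: How far has the bond change come at that point?

A: Judged by how far the bond change has come at the transition state, 34% (under 40% early, over 60% late), the transition state is early; the per cent of the stretch says where it lies on the way, which is another measure. The path has a single stage.

B: Where does C9-N3 reach half of its change?

A: C9-N3 reaches half of its change at 51% of the stretch of the path in which the bonds change. Stay on C9-N3: once 100% of the stretch of the path in which the bonds change lies behind, the electronic energy at B3LYP-D3(BJ)/def2-SVP in the gas phase has come to 5.9 kcal/mol above the minimum at the reactant end of the path; C9-N3 measures 1.58 Å (bond order 0.91). From the point at 100% of that stretch the energy has 7.0 kcal/mol yet to fall to the minimum at the product end of the path. The step has a reaction energy of -1.1 kcal/mol at B3LYP-D3(BJ)/def2-SVP in the gas phase, in electronic energy, between the minima at the two ends of the path. This step's reaction energy is better taken from ωB97M-V/def2-TZVP, which on the same geometries gives -12.0 kcal/mol.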